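Ester groups sit on two of the reacting atoms in `COC(=O)[c:8]1c(=O)o[cH:3][cH:1][cH:5]1.COC(=O)[CH:2]=[CH2:4]>>COC(=O)[C@:8]12C(=O)O[C@H:3]([CH:1]=[CH:5]1)[CH2:4][C@@H:2]2C(=O)OC`. The step drawn here, read from left to right, is a Diels-Alder reaction of a 2-pyrone with an alkene.

The pyrone is a six-membered lactone ring of five carbons and one oxygen, with its double bonds drawn at C8-C5 and C1-C3. C8 bears a methyl ester group and stands next to the ring carbonyl carbon, and it carries no hydrogen. C3 stands next to the ring oxygen and carries one hydrogen. The partner is methyl acrylate, whose double bond is C2-C4. C2 bears the second methyl ester group and one hydrogen, and C4 is a methylene end. The product is one bicyclic lactone with C8 and C3 as its bridgeheads. Three bridges of two atoms each link these bridgeheads: C2 with C4, C5 with C1, and the carbonyl carbon with the ring oxygen. Two bonds form, C8-C2 and C3-C4. C2-C4 drops to a single bond, and so do C8-C5 and C1-C3, while C5-C1 rises to a double bond. On the product side C8 has become a quaternary carbon, and the two ester groups stand on the neighbouring atoms C8 and C2. C3 holds the ring oxygen, one hydrogen and the new bond to C4. The product is drawn with a defined configuration at C8, C3 and C2.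

The class is one in which two molecules become one; a reaction energy here is the product side's energy less the reactant side's, taken between the separate, relaxed molecules of the two sides; everything here is at B3LYP-D3(BJ)/def2-SVP in the gas phase, the geometries and harmonic frequencies too. The electronic reaction energy of this step, -26.9 kcal/mol, becomes -22.7 kcal/mol with zero-point energy: the correction amounts to +4.2 kcal/mol. The correction is a change in zero-point energy, the energy that every vibration keeps even at absolute zero: one molecule made from two has more vibrations than the two had together. Leaving the class aside and counting all 22,029 computed steps in which two molecules become one, none larger than 28 non-hydrogen atoms, the median correction is +4.5 kcal/mol, four in five from +3.4 kcal/mol to +5.6 kcal/mol; where no class is known, add 4.5 kcal/mol to the electronic reaction energy and keep a margin of 1.1 kcal/mol. That count is mostly of cycloadditions, though, and a whole class of any kind can lie outside its margin. Counting this class alone, 317 steps give a median correction of +4.5 kcal/mol, four in five between +4.1 kcal/mol and +4.9 kcal/mol; this step's own correction lies inside that range. The class's rule gives a further step's reaction energy with zero-point energy as its electronic reaction energy plus 4.5 kcal/mol, give or take 0.4 kcal/mol, as far as that range reaches from the median; the two margins come from how far the corrections scatter; the error of the level itself is in neither. Here the rule by the count of molecules yields -22.4 kcal/mol and the calculation -22.7 kcal/mol: a gap of 0.3 kcal/mol, inside that rule's margin of 1.1 kcal/mol. The class's rule, worked likewise: -26.9 kcal/mol plus 4.5 kcal/mol gives -22.4 kcal/mol, 0.3 kcal/mol from the computed -22.7 kcal/mol, inside the class's margin of 0.4 kcal/mol; the two estimates are equally close.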